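The cyano member is drawn as `C/[CH:5]=[CH:2]/[CH2:4][O:8]/[CH:1]=[CH:7]/C#N>>C[C@@H:5]([CH:2]=[CH2:4])[C@@H:7](C#N)[CH:1]=[O:8]`, and the methoxy member as `CO/[CH:7]=[CH:1]/[O:8][CH2:4]/[CH:2]=[CH:5]/C>>CO[C@H:7]([C@@H:5](C)[CH:2]=[CH2:4])[CH:1]=[O:8]`. Each of the two reactions drawn here, read from left to right, is a Claisen-type [3,3]-sigmatropic rearrangement of an allyl vinyl or allyl aryl ether, sulfide or amine.

The single change between the two structures is the group on C7: a cyano group in the cyano member, a methoxy group in the methoxy member. That group sits directly on an atom that gains a bond. Each reactant is an open-chain ether in which O8 joins two carbon chains. On one side stands the vinyl unit of C1 and C7, with C1 attached to O8. On the other stands the allyl unit of C4, C2 and C5, with C4 attached to O8 and a methyl group on C5. In both reactions the C7-C5 bond forms and the O8-C4 bond breaks. C1-O8 rises to a double bond and C4-C2 rises to a double bond, while C7-C1 drops to a single bond and C2-C5 drops to a single bond. Each product is an open-chain aldehyde with C1 as its carbonyl carbon. There, C7 carries the aldehyde carbon, C5 and the cyano or methoxy group, and C5 carries the methyl group and the new vinyl unit of C2 and C4.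

Electronic energy and the level B3LYP-D3(BJ)/def2-SVP apply to every barrier here; the two barriers have the same kind of zero: the reactant at its lowest located minimum; the geometries come from the gas phase for both media; two barriers that lie 1.0 kcal/mol or less apart count as too close to call. In the gas phase the calculation gives 25.9 kcal/mol for the cyano member and 22.3 kcal/mol for the methoxy member; between the two lies a gap of 3.6 kcal/mol, the methoxy member being the lower. The cyano member comes to a barrier of 24.8 kcal/mol in a conductor-like polarizable continuum model of acetonitrile, the methoxy member to one of 20.6 kcal/mol: the methoxy member has the lower barrier, by 4.2 kcal/mol. The barriers move by -1.1 kcal/mol for the cyano member and by -1.7 kcal/mol for the methoxy member between the gas phase and the conductor-like model of acetonitrile: the gap (the methoxy member's barrier less the cyano member's) goes from -3.6 kcal/mol to -4.2 kcal/mol and so moves by 0.6 kcal/mol. Across 1,479 counted pairs of 1,517 reactions in this class, the sizes of the moves have these medians: 1.3 kcal/mol for a barrier, 0.4 kcal/mol for a gap; for eight of ten gaps the move is 1.0 kcal/mol or less; of the 855 pairs whose gap is called in the gas phase, the order in the conductor-like model of acetonitrile is the same in 730, the reverse in 1 and too close to call in 124; this pair is one of those counted. If a further pair of this class is in question, the gap in the gas phase carries over to the conductor-like model of acetonitrile as it is, within 1.0 kcal/mol in eight cases of ten; against a gap's 0.4 kcal/mol, a barrier's own median move is 1.3 kcal/mol: twice as much or more; these numbers leave aside how near the continuum model comes to the truth. Worked on this pair: a move of 0.6 kcal/mol, within the allowance of 1.0 kcal/mol; and the order stands: the lower barrier is the methoxy member's in the gas phase and in the conductor-like model of acetonitrile.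

How often such an estimate holds was counted on some computed cases of the class; for further cases it may hold less often.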